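`Cc1ccc(/[CH:2]=[CH:9]\[CH2:7][SiH3:1])cc1`

Start with the left-hand structure, the way a bench chemist reads it. The silyl group sits on the methylene carbon C7, C7 is joined to C9, and C9 carries a double bond to C2. C2 holds the aromatic ring, which has a methyl group at the opposite ring position. The silicon therefore starts on a carbon two bonds away from the ring-bearing carbon. The reaction as drawn is `Cc1ccc(/[CH:2]=[CH:9]\[CH2:7][SiH3:1])cc1>>Cc1ccc([C@H:2]([CH:9]=[CH2:7])[SiH3:1])cc1`. As drawn, from left to right, this step is a 1,3-silyl shift of an allylsilane.

Reading the two sides against each other, Si1-C2 forms and Si1-C7 breaks. C7-C9 rises to a double bond, and C9-C2 drops to a single bond. The silicon ends up on the carbon that holds the ring, with a terminal vinyl group beside it.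

What does it cost to carry the silicon across? And when somebody quotes "the barrier" for this step, which number do they mean, and how far apart do the choices lie? All of the numbers belong to one saddle point, so it pays to walk through them one kind of energy at a time.

First, the ground rules: energies are given in electronic energy at ωB97M-V/def2-TZVP//B3LYP-D3(BJ)/def2-SVP in the gas phase, unless something else is named, and a barrier is counted from the minimum at the reactant end of the path. The starting figure for this step is a barrier in electronic energy above the minimum at the reactant end of the path at ωB97M-V/def2-TZVP//B3LYP-D3(BJ)/def2-SVP in the gas phase that comes to 47.9 kcal/mol. Next on the ladder stands a barrier in electronic energy with zero-point energy above the minimum at the reactant end of the path at ωB97M-V/def2-TZVP//B3LYP-D3(BJ)/def2-SVP in the gas phase that comes to 46.8 kcal/mol.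

The enthalpy of activation is the heat that has to be put in, at constant pressure, to take a mole of reactant to the saddle point. For this step the calculation has a barrier in enthalpy above the minimum at the reactant end of the path at ωB97M-V/def2-TZVP//B3LYP-D3(BJ)/def2-SVP in the gas phase that comes to 46.4 kcal/mol.

Many of us plan around free energy, and the harmonic version comes out as a barrier in free energy (harmonic, 1 atm) above the minimum at the reactant end of the path at ωB97M-V/def2-TZVP//B3LYP-D3(BJ)/def2-SVP in the gas phase that comes to 48.0 kcal/mol. Treating the low modes differently gives a barrier in free energy (low modes after Grimme, 1 atm) above the minimum at the reactant end of the path at ωB97M-V/def2-TZVP//B3LYP-D3(BJ)/def2-SVP in the gas phase that comes to 47.6 kcal/mol. The last switch is the standard state, which brings us to a barrier in free energy (harmonic, 1 M) above the minimum at the reactant end of the path at ωB97M-V/def2-TZVP//B3LYP-D3(BJ)/def2-SVP in the gas phase that comes to 48.0 kcal/mol. With both switches made, the figure is a barrier in free energy (low modes after Grimme, 1 M) above the minimum at the reactant end of the path at ωB97M-V/def2-TZVP//B3LYP-D3(BJ)/def2-SVP in the gas phase that comes to 47.6 kcal/mol.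

Where does the step lead? The step shows a reaction energy of 4.2 kcal/mol in electronic energy between the minima at the two ends of the path at B3LYP-D3(BJ)/def2-SVP in the gas phase. It also shows a reaction energy of 2.9 kcal/mol in electronic energy between the minima at the two ends of the path at ωB97M-V/def2-TZVP//B3LYP-D3(BJ)/def2-SVP in the gas phase.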